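`Clc1ccc(CC[S@H+:7][SiH2-:1])cc1`

Sulfur S7 carries three groups as drawn: the hydrogen H7, the silicon Si1, and a chain of two methylene groups that ends in a chlorophenyl ring. S7 bears a formal positive charge. Si1 is bonded directly to S7, and it bears a formal negative charge and two hydrogens of its own. The reaction as drawn is `Clc1ccc(CC[S@H+:7][SiH2-:1])cc1>>Clc1ccc(CC[S:7][SiH3:1])cc1`. H7 has to pass from S7 to Si1: S7-H7 breaks and Si1-H7 forms, Si1 then carries three hydrogens, and the product has no formal charges. As drawn, from left to right, this step is a shift of a hydrogen from sulfur to silicon in the Lewis adduct of a silylene with a single thiol molecule, the second half of the insertion into the S-H bond, computed in the gas phase.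

The saddle point and the minima on both sides were optimised at B3LYP-D3(BJ)/def2-SVP in the gas phase, and each other level below is a single point on those geometries. Unless something else is named, an energy here is an electronic energy at B3LYP-D3(BJ)/def2-SVP in the gas phase and a barrier is counted from the reactant at its lowest located minimum. How high does the saddle point stand above the reactant? How far does that number differ from one level to another, across functionals and across basis sets? And what does the energy of the whole step come to at each level?

The levels are taken one functional after another, and within a functional one basis set after another. The first single point shares the basis set of the optimisation, and here going from B3LYP-D3(BJ)/def2-SVP to B3LYP/def2-SVP//B3LYP-D3(BJ)/def2-SVP, in electronic energy in the gas phase, raises the barrier, counted from the reactant at its lowest located minimum, by 2.7 kcal/mol. Another functional on that basis set comes next, and going from B3LYP-D3(BJ)/def2-SVP to PBE0-D3(BJ)/def2-SVP//B3LYP-D3(BJ)/def2-SVP, in electronic energy in the gas phase, moves the barrier, counted from the reactant at its lowest located minimum, by 0.1 kcal/mol: the two values count as about the same. With the basis set then changed for that same functional, going from B3LYP-D3(BJ)/def2-SVP to PBE0-D3(BJ)/def2-TZVP//B3LYP-D3(BJ)/def2-SVP, in electronic energy in the gas phase, raises the barrier, counted from the reactant at its lowest located minimum, by 1.9 kcal/mol. The last level differs from the geometry's own in functional and basis set alike, and going from B3LYP-D3(BJ)/def2-SVP to ωB97X-D/6-311+G(d,p)//B3LYP-D3(BJ)/def2-SVP, in electronic energy in the gas phase, raises the barrier, counted from the reactant at its lowest located minimum, by 2.4 kcal/mol.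

Now the barriers themselves, in the same order of levels. One set of structures, the saddle point and the minima on both sides as optimised at B3LYP-D3(BJ)/def2-SVP, gives a barrier in electronic energy above the reactant at its lowest located minimum in the gas phase of 14.8 kcal/mol at B3LYP-D3(BJ)/def2-SVP, 17.5 kcal/mol at B3LYP/def2-SVP, 14.7 kcal/mol at PBE0-D3(BJ)/def2-SVP, 16.7 kcal/mol at PBE0-D3(BJ)/def2-TZVP and 17.2 kcal/mol at ωB97X-D/6-311+G(d,p).

The step as a whole runs from the charged adduct to the uncharged product, and the calculation has for it a reaction energy that comes to -45.1 kcal/mol in electronic energy between the reactant and the product, each at its lowest located minimum at B3LYP-D3(BJ)/def2-SVP in the gas phase. Next in the same order stand a reaction energy that comes to -42.2 kcal/mol in electronic energy between the reactant and the product, each at its lowest located minimum at B3LYP/def2-SVP//B3LYP-D3(BJ)/def2-SVP in the gas phase and a reaction energy that comes to -45.9 kcal/mol in electronic energy between the reactant and the product, each at its lowest located minimum at PBE0-D3(BJ)/def2-SVP//B3LYP-D3(BJ)/def2-SVP in the gas phase. The remaining two levels give a reaction energy that comes to -45.0 kcal/mol in electronic energy between the reactant and the product, each at its lowest located minimum at PBE0-D3(BJ)/def2-TZVP//B3LYP-D3(BJ)/def2-SVP in the gas phase and a reaction energy that comes to -47.6 kcal/mol in electronic energy between the reactant and the product, each at its lowest located minimum at ωB97X-D/6-311+G(d,p)//B3LYP-D3(BJ)/def2-SVP in the gas phase.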